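The bonds that have to be made and broken stand in the labels of `CC(C)/[CH:9]=[CH:4]/[CH:8]=[CH:3]\[CH:1]=[C:2]=O>>CC(C)[C@@H:9]1[CH:4]=[CH:8][CH:3]=[CH:1][C:2]1=O`. The bond to be made is C2-C9, and no bond breaks outright. C4-C9, C3-C8 and C2-C1 each drops to a single bond, and C8-C4 and C1-C3 each rises to a double bond. In the reactant, C2 is the ketene carbon that carries the oxygen, and C9 stands at the other end of the chain and bears the isopropyl group. The product has a six-membered ring that holds a ketone carbonyl, with the isopropyl group on the ring carbon next to that carbonyl. The step drawn here, read from left to right, is a six-electron ring closure of a dienylketene to a cyclohexa-2,4-dienone. How high is the barrier of this step? And what happens to that one saddle point when the kind of energy, the level of theory or the medium is changed?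

A starting convention is needed for these questions: energies are given in electronic energy at ωB97M-V/def2-TZVP//B3LYP-D3(BJ)/def2-SVP in the gas phase, unless something else is named, and a barrier is counted from the reactant at its lowest located minimum. On that footing the calculation gives a barrier of 13.1 kcal/mol in electronic energy above the reactant at its lowest located minimum at ωB97M-V/def2-TZVP//B3LYP-D3(BJ)/def2-SVP in the gas phase.

The kinds of energy can now be taken one by one. With zero-point energy included, the step has a barrier of 13.2 kcal/mol in electronic energy with zero-point energy above the reactant at its lowest located minimum at ωB97M-V/def2-TZVP//B3LYP-D3(BJ)/def2-SVP in the gas phase. Enthalpy comes next, with a barrier of 12.3 kcal/mol in enthalpy above the reactant at its lowest located minimum at ωB97M-V/def2-TZVP//B3LYP-D3(BJ)/def2-SVP in the gas phase. Free energy brings a barrier of 15.0 kcal/mol in free energy (harmonic, 1 atm) above the reactant at its lowest located minimum at ωB97M-V/def2-TZVP//B3LYP-D3(BJ)/def2-SVP in the gas phase. Treating the low modes after Grimme gives a barrier of 14.6 kcal/mol in free energy (low modes after Grimme, 1 atm) above the reactant at its lowest located minimum at ωB97M-V/def2-TZVP//B3LYP-D3(BJ)/def2-SVP in the gas phase. The standard state of a free energy for a dissolved species is the reference concentration at which that free energy is stated. On that reference the treatment after Grimme gives a barrier of 14.6 kcal/mol in free energy (low modes after Grimme, 1 M) above the reactant at its lowest located minimum at ωB97M-V/def2-TZVP//B3LYP-D3(BJ)/def2-SVP in the gas phase.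

The level of theory is the next thing to vary. Keeping the structures of the saddle point and of the minima on both sides as B3LYP-D3(BJ)/def2-SVP gave them, the barrier in electronic energy above the reactant at its lowest located minimum in the gas phase is 10.0 kcal/mol at B3LYP-D3(BJ)/def2-SVP, 11.9 kcal/mol at M06-2X/6-31G(d), 9.1 kcal/mol at PBE0-D3(BJ)/def2-SVP, 13.3 kcal/mol at ωB97X-D/6-311+G(d,p) and 13.1 kcal/mol at ωB97M-V/def2-TZVP. Set against the level of the geometries, in electronic energy in the gas phase, the change from B3LYP-D3(BJ)/def2-SVP to M06-2X/6-31G(d)//B3LYP-D3(BJ)/def2-SVP raises the barrier, counted from the reactant at its lowest located minimum, by 2.0 kcal/mol. In the same comparison, in electronic energy in the gas phase, the change from B3LYP-D3(BJ)/def2-SVP to ωB97X-D/6-311+G(d,p)//B3LYP-D3(BJ)/def2-SVP raises the barrier, counted from the reactant at its lowest located minimum, by 3.4 kcal/mol.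

Continuum solvent models come last. For the first medium, going from the gas phase to the SMD (solvation model based on density) continuum model of acetonitrile at B3LYP-D3(BJ)/def2-SVP, in electronic energy, moves the barrier, counted from the reactant at its lowest located minimum, by 0.4 kcal/mol, which counts as about the same. For the second, going from the gas phase to the SMD (solvation model based on density) continuum model of toluene at B3LYP-D3(BJ)/def2-SVP, in electronic energy, moves the barrier, counted from the reactant at its lowest located minimum, by 0.1 kcal/mol, which counts as about the same.

Where does the step lead? The step has a reaction energy of -28.0 kcal/mol in electronic energy between the minima at the two ends of the path at ωB97M-V/def2-TZVP//B3LYP-D3(BJ)/def2-SVP in the gas phase.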